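`C[c:6]1[n:7][n:3](Cc2ccccc2)[c:9](=O)[o:2]1`

A methyl group sits on C6 and a benzyl group on N3 of the ring in `C[c:6]1[n:7][n:3](Cc2ccccc2)[c:9](=O)[o:2]1`, and C9 carries a carbonyl oxygen outside the ring. Going round, C6 is bonded to N7, N7 to N3, N3 to C9, C9 to O2 and O2 back to C6: a five-membered ring with two neighbouring nitrogens, two carbons and one oxygen. The benzyl group reaches the ring through its methylene carbon, so its phenyl ring is bonded to no ring atom directly. The step under discussion is `C[c:6]1[n:7][n:3](Cc2ccccc2)[c:9](=O)[o:2]1>>C[C:6]#[N+:7][N-:3]Cc1ccccc1.O=[C:9]=[O:2]`. Reading the equation from left to right, the ring is opened at two of its bonds: C6-O2 breaks and N3-C9 breaks. No new bond to a further atom is drawn, so the step is a fragmentation: one molecule gives two. C9 leaves with both its oxygens as carbon dioxide, `O=[C:9]=[O:2]`, and C9-O2 rises to a double bond. The other fragment, `C[C:6]#[N+:7][N-:3]Cc1ccccc1`, is a nitrile imine that retains C6, N7 and N3 as a chain, with N7 in the middle. C6-N7 is drawn there as a triple bond, N7 bears a formal positive charge and N3 a formal negative charge. The methyl group stays on C6 and the benzyl group stays on N3, and neither of those two bonds is among the bonds that change. What remains to be asked of the structures is how high the saddle point between the ring and the two fragments stands.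

Energies are electronic, at B3LYP-D3(BJ)/def2-SVP; the barrier is counted from the minimum at the reactant end of the path; each number in a solvent rests on single points at the gas-phase geometries and is set against the gas phase; 0.5 kcal/mol or less counts as about the same. For this fragmentation the calculation finds a barrier of 53.2 kcal/mol in the gas phase. The ring is the one structure of the three that holds C6-O2 and N3-C9. In acetonitrile the conductor-like model lowers the barrier by 5.6 kcal/mol and SMD lowers it by 5.1 kcal/mol. In toluene the conductor-like model lowers the barrier by 2.9 kcal/mol and SMD lowers it by 2.6 kcal/mol. Acetonitrile leaves the barrier 2.7 kcal/mol below where toluene leaves it, both in the conductor-like model. Charges are IAO charges. The labelled atoms are the ring atoms as drawn, C6 with its methyl group, N7, N3 with its benzyl group, C9 with its carbonyl oxygen, and O2; at them C6-O2 and N3-C9 break, while C6-N7, C9-O2 and N7-N3 change in bond order. Signs aside, the labelled atoms bear about as much charge at the transition state as at the reactant end of the path. In every 100 steps computed alike whose labelled atoms bear about as much charge, signs aside, at the transition state, acetonitrile in the conductor-like model lowers the barrier in 46, raises it in 18 and leaves it about the same in 36: this step belongs to the 46 with the lower barrier; in SMD acetonitrile lowers this step's barrier.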